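`COC(=O)[C@H:1](C)[C:8](=O)[N:5]=[N+:2]=[N-:3]>>COC(=O)[C@H:1](C)[N:5]=[C:8]=O.[N:2]#[N:3]`

`COC(=O)O[C@@H:1](C)[C:8](=O)[N:5]=[N+:2]=[N-:3]>>COC(=O)O[C@@H:1](C)[N:5]=[C:8]=O.[N:2]#[N:3]`

Taken from left to right as drawn, each of the two reactions is a Curtius rearrangement.

The methoxycarbonyl member and the methoxycarbonyloxy member share one frame of change. On the left-hand side of each stands a single molecule, an acyl azide: the carbonyl carbon C8 is bonded to C1 and to N5, the end of the azide chain N5, N2, N3. On the right-hand side of each stand two molecules. One is an isocyanate, in which N5 is bonded to C1 and C8 lies between N5 and the carbonyl oxygen. The other is dinitrogen, made up of N2 and N3. The bond C1-N5 is new on the right-hand side, while C1-C8 and N5-N2 are gone. C8-N5 rises to a double bond, and N2-N3, drawn double on the left-hand side, is a triple bond on the right-hand side.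

The one group that is changed sits on C1, an atom whose bonds change. In the methoxycarbonyl member, C1 is bonded directly to the ester carbon of that group. In the methoxycarbonyloxy member, C1 is bonded to an oxygen, and this oxygen carries the ester carbon. On the left-hand side the group stands next to C8; on the right-hand side it stands next to N5.

For both members the reaction energy is taken between the separate, relaxed molecules of the two sides, right-hand side less left-hand side; two reaction energies within 1.0 kcal/mol of each other are too close to call; otherwise the more negative one is named as the lower; the structures of reactants and products were optimised once, in the gas phase, and both media use them; the four reaction energies are electronic energies, computed at B3LYP-D3(BJ)/def2-SVP.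

For the reaction energy in the gas phase the calculation returns -45.2 kcal/mol for the methoxycarbonyl member and -47.9 kcal/mol for the methoxycarbonyloxy member; the methoxycarbonyloxy member's reaction energy is the lower of the two, by 2.7 kcal/mol.

In a conductor-like polarizable continuum model of acetonitrile, -44.9 kcal/mol is computed as the reaction energy of the methoxycarbonyl member, -46.7 kcal/mol as that of the methoxycarbonyloxy member, so that the methoxycarbonyloxy member lies 1.8 kcal/mol lower.

The difference, the methoxycarbonyloxy member's reaction energy less the methoxycarbonyl member's, is itself a reaction energy: that of a formal exchange, the methoxycarbonyloxy member's reaction run forwards and the methoxycarbonyl member's run backwards.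

Putting the conductor-like model of acetonitrile in place of the gas phase shifts the methoxycarbonyl member's reaction energy by +0.3 kcal/mol and the methoxycarbonyloxy member's by +1.2 kcal/mol; that takes the difference from -2.7 kcal/mol to -1.8 kcal/mol: a change of 0.9 kcal/mol.

In this class, where 297 pairs of 203 reactions are counted, the median sizes are 0.6 kcal/mol for the shift of a reaction energy and 0.4 kcal/mol for the change of a difference; in eight pairs out of ten the change stays at 0.9 kcal/mol or less; 148 pairs can be ranked in the gas phase, and in the conductor-like model of acetonitrile the ranking is unchanged in 124, reversed in none and lost, as too close, in 24; the pairs counted for the class include this pair.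

On a further pair from this class, estimate the difference in the conductor-like model of acetonitrile by the one in the gas phase; eight times out of ten the two lie within 0.9 kcal/mol; in 124 of the 148 ranked pairs the lower member stays the same; for a single reaction energy the median shift is 0.6 kcal/mol: above a difference's 0.4 kcal/mol, yet under twice that; what is measured is the change of medium, not the error of the continuum model.

For this pair the rule is off by 0.9 kcal/mol, a miss within the 0.9 kcal/mol that covers eight pairs in ten; in the gas phase as in the conductor-like model of acetonitrile, the lower reaction energy belongs to the methoxycarbonyloxy member.

How often such an estimate holds was counted on some computed cases of the class; for further cases it may hold less often.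

On the same geometries the more reliable ωB97M-V/def2-TZVP gives gas-phase reaction energies of -54.7 kcal/mol for the methoxycarbonyl member and -57.5 kcal/mol for the methoxycarbonyloxy member.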